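Read the structures as drawn: `N#CCC(=O)[N:3]=[S@@:2](c1ccccc1)[CH2:6][CH3:8]>>[CH2:8]=[CH2:6].N#CCC(=O)[NH:3][S:2]c1ccccc1`. S2 carries a phenyl ring and an ethyl group, whose methylene carbon C6 is bonded to S2 and whose methyl carbon C8 bears H8. N3, doubly bonded to S2, carries an acyl group: a carbonyl, then a methylene, then a cyano group. The product side tells what has to change. H8-N3 forms, H8-C8 breaks, C6-S2 breaks, S2-N3 drops to a single bond, and C8-C6 rises to a double bond. S2 stays attached to N3 and to the phenyl ring, and the acyl group stays on N3.

As drawn, from left to right, this step is a syn elimination of a sulfilimine over five centres, the nitrogen taking the beta hydrogen, giving an alkene and a sulfenamide.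

That much comes from the drawing alone. What has to be known next? The saddle point and the minima on both sides were optimised at B3LYP-D3(BJ)/def2-SVP, and every other level named here is a single point on those geometries. How high is the barrier at the level of those geometries? What does each other level give for the same saddle point? What reaction energy belongs to each level? And how large is each shift, and in which direction?

Unless something else is named, an energy here is an electronic energy at B3LYP-D3(BJ)/def2-SVP in the gas phase and a barrier is counted from the reactant at its lowest located minimum. For the passage from the reactant to this saddle point, the calculation gives a 25.5 kcal/mol barrier at B3LYP-D3(BJ)/def2-SVP in the gas phase, in electronic energy, above the reactant at its lowest located minimum.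

What becomes of that figure when only the basis set is exchanged? The same saddle point then carries a 29.7 kcal/mol barrier at B3LYP-D3(BJ)/def2-TZVP//B3LYP-D3(BJ)/def2-SVP in the gas phase, in electronic energy, above the reactant at its lowest located minimum. And when the basis set stays and another functional takes over? Here the computed figure is a 27.6 kcal/mol barrier at PBE0-D3(BJ)/def2-SVP//B3LYP-D3(BJ)/def2-SVP in the gas phase, in electronic energy, above the reactant at its lowest located minimum. Two levels remain to be checked. One of them gives a 35.1 kcal/mol barrier at M06-2X/def2-TZVP//B3LYP-D3(BJ)/def2-SVP in the gas phase, in electronic energy, above the reactant at its lowest located minimum. The other returns a 33.3 kcal/mol barrier at ωB97X-D/6-311+G(d,p)//B3LYP-D3(BJ)/def2-SVP in the gas phase, in electronic energy, above the reactant at its lowest located minimum.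

Now the two ends of the path, which need a separate check. The level of the geometries gives a 0.4 kcal/mol reaction energy at B3LYP-D3(BJ)/def2-SVP in the gas phase, in electronic energy, between the separate, relaxed molecules of the two sides. Taken in the same order, the next two levels give a 3.6 kcal/mol reaction energy at B3LYP-D3(BJ)/def2-TZVP//B3LYP-D3(BJ)/def2-SVP in the gas phase, in electronic energy, between the separate, relaxed molecules of the two sides and a 5.1 kcal/mol reaction energy at PBE0-D3(BJ)/def2-SVP//B3LYP-D3(BJ)/def2-SVP in the gas phase, in electronic energy, between the separate, relaxed molecules of the two sides. The remaining two give a 3.6 kcal/mol reaction energy at M06-2X/def2-TZVP//B3LYP-D3(BJ)/def2-SVP in the gas phase, in electronic energy, between the separate, relaxed molecules of the two sides and a 1.3 kcal/mol reaction energy at ωB97X-D/6-311+G(d,p)//B3LYP-D3(BJ)/def2-SVP in the gas phase, in electronic energy, between the separate, relaxed molecules of the two sides.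

One question is left: what separates each barrier from the reference figure? Begin again with the exchanged basis set: with B3LYP-D3(BJ)/def2-SVP as the reference, B3LYP-D3(BJ)/def2-TZVP//B3LYP-D3(BJ)/def2-SVP gives a barrier, counted from the reactant at its lowest located minimum, that is 4.2 kcal/mol higher, in electronic energy in the gas phase. For the level that keeps the basis set of the reference, with B3LYP-D3(BJ)/def2-SVP as the reference, PBE0-D3(BJ)/def2-SVP//B3LYP-D3(BJ)/def2-SVP gives a barrier, counted from the reactant at its lowest located minimum, that is 2.1 kcal/mol higher, in electronic energy in the gas phase. The last two levels come in the same order as their barriers. With B3LYP-D3(BJ)/def2-SVP as the reference, M06-2X/def2-TZVP//B3LYP-D3(BJ)/def2-SVP gives a barrier, counted from the reactant at its lowest located minimum, that is 9.6 kcal/mol higher, in electronic energy in the gas phase. With B3LYP-D3(BJ)/def2-SVP as the reference, ωB97X-D/6-311+G(d,p)//B3LYP-D3(BJ)/def2-SVP gives a barrier, counted from the reactant at its lowest located minimum, that is 7.8 kcal/mol higher, in electronic energy in the gas phase.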